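`CC(=O)N(C)[C:6]1=[C:4](C)[CH2:1]S[CH2:5]1`

Start with the ring as drawn. It has five members: sulfur, the two methylene carbons C1 and C5 on either side of it, and the alkene carbons C4 and C6. C4 sits next to C1 and carries a methyl group. C6 sits next to C5 and carries the amide nitrogen, which itself bears a methyl group and an acetyl group. The step as drawn is `CC(=O)N(C)[C:6]1=[C:4](C)[CH2:1]S[CH2:5]1>>CC(=O)N(C)[c:6]1[c:4](C)[cH:1]s[cH:5]1.[H][H]`. As drawn, from left to right, this step is a loss of dihydrogen from a five-membered ring (a 1,4-elimination across the ring). Reading the two sides, C1-H1 and C5-H5 break and H1-H5 forms. C1-C4 and C6-C5 rise to double bonds, and C4-C6 drops to a single bond, leaving an aromatic sulfur ring.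

From the structures one would expect C1-H1 and C5-H5 to stretch together while H1-H5 is still long, and that should be costly. The forecaster reasoned that the methyl group and the amide nitrogen should not change the barrier much. It reasoned that a sulfur ring gains less on becoming aromatic than an all-carbon ring, and it expected the barrier to sit somewhat above the all-carbon case. The forecaster argued that the gain from the new ring would be partly offset by the bonds traded away. It concluded that the step should be uphill in electronic energy.

Now for the numbers: what follows is electronic energy at ωB97M-V/def2-TZVP on geometries from B3LYP-D3(BJ)/def2-SVP in the gas phase, with each barrier counted from the reactant at its lowest located minimum, wherever nothing else is named. The step needs a barrier of 65.7 kcal/mol at ωB97M-V/def2-TZVP//B3LYP-D3(BJ)/def2-SVP in the gas phase, in electronic energy, above the reactant at its lowest located minimum. On the height of this climb, the blind forecast of 50.0 kcal/mol for the barrier in electronic energy above the reactant at its lowest located minimum at ωB97M-V/def2-TZVP//B3LYP-D3(BJ)/def2-SVP in the gas phase turned out 15.7 kcal/mol too low.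

Zero-point energy is the vibrational energy that a molecule keeps even in its lowest state. With that term included, the step has a barrier of 61.1 kcal/mol at ωB97M-V/def2-TZVP//B3LYP-D3(BJ)/def2-SVP in the gas phase, in electronic energy with zero-point energy, above the reactant at its lowest located minimum. Enthalpy brings a barrier of 60.5 kcal/mol at ωB97M-V/def2-TZVP//B3LYP-D3(BJ)/def2-SVP in the gas phase, in enthalpy, above the reactant at its lowest located minimum. Free energy comes next, and the harmonic treatment shows a barrier of 62.3 kcal/mol at ωB97M-V/def2-TZVP//B3LYP-D3(BJ)/def2-SVP in the gas phase, in free energy (harmonic, 1 atm), above the reactant at its lowest located minimum. Treating the low modes after Grimme gives a barrier of 61.9 kcal/mol at ωB97M-V/def2-TZVP//B3LYP-D3(BJ)/def2-SVP in the gas phase, in free energy (low modes after Grimme, 1 atm), above the reactant at its lowest located minimum. On the other standard state, the harmonic figure is a barrier of 62.3 kcal/mol at ωB97M-V/def2-TZVP//B3LYP-D3(BJ)/def2-SVP in the gas phase, in free energy (harmonic, 1 M), above the reactant at its lowest located minimum. The low-mode figure there is a barrier of 61.9 kcal/mol at ωB97M-V/def2-TZVP//B3LYP-D3(BJ)/def2-SVP in the gas phase, in free energy (low modes after Grimme, 1 M), above the reactant at its lowest located minimum.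

Next comes the choice of functional and basis set, and with the saddle point and the minima on both sides kept as optimised at B3LYP-D3(BJ)/def2-SVP, the barrier in electronic energy above the reactant at its lowest located minimum in the gas phase comes to 62.4 kcal/mol at B3LYP-D3(BJ)/def2-SVP, 62.3 kcal/mol at PBE0-D3(BJ)/def2-TZVP, 68.1 kcal/mol at ωB97X-D/def2-SVP, 68.0 kcal/mol at ωB97X-D/def2-TZVP and 65.7 kcal/mol at ωB97M-V/def2-TZVP. Set against the level of the geometries, going from B3LYP-D3(BJ)/def2-SVP to ωB97X-D/def2-SVP//B3LYP-D3(BJ)/def2-SVP, in electronic energy in the gas phase, raises the barrier, counted from the reactant at its lowest located minimum, by 5.7 kcal/mol. With the bigger basis set, going from B3LYP-D3(BJ)/def2-SVP to ωB97X-D/def2-TZVP//B3LYP-D3(BJ)/def2-SVP, in electronic energy in the gas phase, raises the barrier, counted from the reactant at its lowest located minimum, by 5.6 kcal/mol. For the remaining functional, going from B3LYP-D3(BJ)/def2-SVP to PBE0-D3(BJ)/def2-TZVP//B3LYP-D3(BJ)/def2-SVP, in electronic energy in the gas phase, moves the barrier, counted from the reactant at its lowest located minimum, by 0.1 kcal/mol: the two values count as about the same.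

Where does the step lead? The path ends with a 15.8 kcal/mol reaction energy at ωB97M-V/def2-TZVP//B3LYP-D3(BJ)/def2-SVP in the gas phase, in electronic energy, between the minima at the two ends of the path. The geometry level has a 14.5 kcal/mol reaction energy at B3LYP-D3(BJ)/def2-SVP in the gas phase, in electronic energy, between the minima at the two ends of the path. The separated species show a 17.6 kcal/mol reaction energy at ωB97M-V/def2-TZVP//B3LYP-D3(BJ)/def2-SVP in the gas phase, in electronic energy, between the separate, relaxed molecules of the two sides. The blind forecast of 8.0 kcal/mol for the reaction energy in electronic energy between the separate, relaxed molecules of the two sides at ωB97M-V/def2-TZVP//B3LYP-D3(BJ)/def2-SVP in the gas phase turned out 9.6 kcal/mol too low.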